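In `C[C:2](=[O:7])[C@@:4](O)([O-:9])[CH:6](C)C>>C[C@:2]([O-:7])([C:4](O)=[O:9])[CH:6](C)C` one bond has to be made and one has to be broken: C6-C2 forms and C4-C6 breaks. As drawn, from left to right, this step is a 1,2-shift of a carbon group in the hydroxide adduct of an aliphatic 1,2-diketone, the migration step of the benzilic acid rearrangement. On the left, C4 carries a hydroxyl group, the negatively charged O9, the carbon C2 and the carbon C6, while C2 is a carbonyl carbon, doubly bonded to O7 and holding a methyl group. C6 carries two methyl groups and one hydrogen, and all three stay on it as it moves from C4 to the neighbouring C2. On the right, C2 holds C6, C4, its methyl group and the negatively charged O7. C4 is now the carbon of a carboxylic acid group, with O9 as its carbonyl oxygen and the same hydroxyl group as on the left. In the drawing, C2-O7 drops to a single bond and O9-C4 rises to a double bond, and the formal negative charge passes from O9 to O7. No ring is drawn on either side.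

The path of this shift is followed here from the reactant end to the product end. For the numbers along it, energies are given in electronic energy at B3LYP-D3(BJ)/ma-def2-SVP (with p functions on hydrogen) in a conductor-like polarizable continuum model of water, unless something else is named, and a barrier is counted from the minimum at the reactant end of the path; the geometries were optimised in that medium too. The bond orders are of Wiberg's kind, in the IAO basis and the charges are IAO charges. C6 is the atom to watch, with its distances to C2 and C4: at 3% of the stretch of the path in which the bonds change the electronic energy at B3LYP-D3(BJ)/ma-def2-SVP (with p functions on hydrogen) in a conductor-like polarizable continuum model of water is 6.3 kcal/mol above the minimum at the reactant end of the path, with C6-C2 at 2.43 Å (bond order 0.03), C4-C6 at 1.64 Å (0.85).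

Where does the transition state lie? The transition state comes at 45% of the stretch of the path in which the bonds change. How far have the bonds come by then? Judged by how far the bond changes have come at the transition state, 47% on average (under 40% early, over 60% late), the transition state is central; the per cent of the stretch says where it lies on the way, which is another measure. How high is the transition state? The calculation gives a barrier of 19.2 kcal/mol in electronic energy above the minimum at the reactant end of the path at B3LYP-D3(BJ)/ma-def2-SVP (with p functions on hydrogen) in a conductor-like polarizable continuum model of water. Beside it stands a barrier of 24.2 kcal/mol in electronic energy above the minimum at the reactant end of the path at ωB97M-V/def2-TZVP//B3LYP-D3(BJ)/ma-def2-SVP (with p functions on hydrogen) in a conductor-like polarizable continuum model of water.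

Which of the two bonds has come further at the transition state? C4-C6 is further along than C6-C2 at the transition state. Do C4-C6 and C6-C2 change together, or one after the other? Along the path C6-C2 lags behind C4-C6. Placed along the path, C4-C6 is half changed at 35% of the stretch of the path in which the bonds change, and C6-C2 is half changed at 60% of that stretch. The path runs in one stage.

C6 is the atom to look at once more: at 98% of the stretch of the path in which the bonds change the electronic energy at B3LYP-D3(BJ)/ma-def2-SVP (with p functions on hydrogen) in a conductor-like polarizable continuum model of water is 5.2 kcal/mol above the minimum at the reactant end of the path, with C6-C2 at 1.67 Å (bond order 0.84), C4-C6 at 2.33 Å (0.04). At 98% of that stretch the path is not yet at its end: the energy there lies 9.7 kcal/mol above the minimum at the product end of the path. For the whole step, the calculation gives a -4.5 kcal/mol reaction energy in electronic energy between the minima at the two ends of the path at B3LYP-D3(BJ)/ma-def2-SVP (with p functions on hydrogen) in a conductor-like polarizable continuum model of water.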